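Start with what sits on and next to the reacting atoms in the reaction as drawn: `C[N+:10](=[CH2:1])[CH-:2]/[CH:9]=[C:3](/c1cc(F)cc(F)c1)[CH3:7]>>C[N:10]([CH3:1])/[CH:2]=[CH:9]\[C:3](c1cc(F)cc(F)c1)=[CH2:7]`. The step drawn here, read from left to right, is a [1,6] shift of hydrogen from a methyl group, cis to the dipole on the far carbon of the vinyl group, to the methylene end of a vinyl azomethine ylide, giving an N-methyl-1-aminodiene.

On the left, N10 carries the formal positive charge and bears a methyl group, a double bond to C1 and a single bond to C2. C1 is a methylene end with two hydrogens and nothing else on it. C2 carries the formal negative charge and one hydrogen, and it is joined to C9. C9 has one hydrogen of its own and a double bond to C3. C3 bears no hydrogen: its other two groups are a phenyl ring with fluorines on both meta positions and the methyl carbon C7. C7 bears three hydrogens, and one of them is H7. Between C1 and C7 the chain runs through N10, C2, C9 and C3.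

In the step, H7-C7 breaks and H7-C1 forms. C7-C3 rises to a double bond, C3-C9 drops to a single bond, C9-C2 rises to a double bond, and N10-C1 drops to a single bond. The product carries no formal charges: C1 is now a methyl group with three hydrogens, N10 is an amine nitrogen with two methyl groups and C2 on it, and C7 is a methylene end with two hydrogens.

One level throughout, B3LYP-D3(BJ)/def2-SVP, gas phase, geometries and harmonic frequencies included; in this class one molecule passes through the saddle point; each barrier is taken from the reactant at its lowest located minimum. No vibration is ever at rest; what all of them keep at absolute zero is the zero-point energy, and its change enters the barrier. In electronic energy the barrier is 6.8 kcal/mol, with zero-point energy 5.0 kcal/mol: this step's correction comes to -1.8 kcal/mol. Among 127 steps of this class the correction runs from -2.1 kcal/mol to -1.2 kcal/mol in four cases of five, with -1.6 kcal/mol as its median; the step told here lies inside that range. On a further step of the class take 1.6 kcal/mol off the electronic barrier and keep a margin of 0.5 kcal/mol: that held in at least four of five counted steps. What the median correction gives here, 5.2 kcal/mol, misses the computed 5.0 kcal/mol by 0.2 kcal/mol: inside the margin.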